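`CC(=O)[N-:6]/[N+:3](C)=[N:2]/C.COC[CH:1]=[CH2:7]`

Student: N2-C1 and N6-C7 are the bonds I see being made in `CC(=O)[N-:6]/[N+:3](C)=[N:2]/C.COC[CH:1]=[CH2:7]>>COC[C@H:1]1[N:2](C)[N:3](C)[N:6](C(C)=O)[CH2:7]1`, but what has to be broken, and what sits at the reacting atoms?

Tutor: Let us take your question piece by piece, starting from the drawing.

The step drawn here, read from left to right, is a 1,3-dipolar cycloaddition of an azimine to an alkene.

N2 closes onto C1, and N6 closes onto C7. No bond is drawn as breaking completely. What gives way is a double bond in each molecule: N2-N3 drops to a single bond, and C1-C7 drops to a single bond.

Now look at what the reacting atoms carry. In the azimine, N2 bears a methyl group. N3, the middle nitrogen, bears another methyl group and the formal positive charge. N6, at the other end, bears an acetyl group and the formal negative charge. In the alkene, C1 bears a hydrogen and the methoxymethyl group, and C7 is the methylene end. The product is neutral as drawn, with a five-membered ring of C1, N2, N3, N6 and C7. The transition state of this step has the endo shape, with the methoxymethyl group as the reference group.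

The barriers told here are electronic energies, all at B3LYP-D3(BJ)/def2-SVP; a solvent model enters by single points alone, on the geometries optimised in the gas phase; every barrier is taken from the separated molecules. From the gas phase to a conductor-like polarizable continuum model of toluene this step's barrier goes from 3.4 kcal/mol to 6.0 kcal/mol; the shift with the change of medium is +2.6 kcal/mol. With 203 steps of this class counted, the shifts centre on a median of +2.3 kcal/mol, with eight of ten inside +1.0 kcal/mol to +3.5 kcal/mol; this step is one of the counted; it lies within that span. For a further step that belongs to this class, its barrier in the gas phase plus 2.3 kcal/mol stands for the one in the conductor-like model of toluene; the margin that goes with the estimate is 1.3 kcal/mol (so far does the span reach from its median); the margin is as wide as the shift scatters in the class and says nothing of a model's accuracy; the margin of this class is larger than half of its median shift (1.3 kcal/mol against 2.3 kcal/mol): in eight of ten counted steps the barrier shifts the same way, by +1.0 kcal/mol at one end and +3.5 kcal/mol at the other. Taking this step as the case, 3.4 kcal/mol plus 2.3 kcal/mol is 5.7 kcal/mol; in the conductor-like model of toluene the calculation finds 6.0 kcal/mol; the gap, 0.3 kcal/mol, lies inside the margin; with nothing added the gap would be 2.6 kcal/mol. On the same geometries the more reliable ωB97M-V/def2-TZVP gives this step a gas-phase barrier of 12.1 kcal/mol.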